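Which groups sit on the reacting atoms, and what stands next to them? The step as drawn is `O=c1o[cH:4][c:6](C(F)(F)F)[cH:5][cH:9]1.Br[C:3]#[CH:1]>>O=C1O[C@@H:4]2[C:6](C(F)(F)F)=[CH:5][C@H:9]1[CH:1]=[C:3]2Br`. As drawn, from left to right, this step is a Diels-Alder reaction of a 2-pyrone with an alkyne. In the ring, C4 stands next to the ring oxygen and C9 next to the carbonyl carbon. C6 carries the trifluoromethyl group, and C5 between C6 and C9 carries a hydrogen. On the alkyne, C3 carries the bromine and C1 a hydrogen. Two bonds form, C9-C1 and C4-C3. The drawn product has double bonds at C5-C6 and C1-C3.

What should this cost, going by the structures alone? The forecaster reasoned that the trifluoromethyl group on C6 would make the ring a poorer electron donor toward a weakly activated alkyne. The forecaster expected the bromine on C3 to add no strong acceptor character. The forecaster thought the ring would also sacrifice some stabilization at the transition state. The forecaster concluded that the barrier should lie clearly above that of a simple activated diene with an alkene. And where should the step end? The forecaster reasoned that trading two pi bonds for two new sigma bonds should release much energy, and it expected the lost delocalization of the ring and the new bicyclic lactone to offset part of that gain.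

What must be fixed before any energy means something? Barriers are counted from the separated molecules; unless something else is named they are given in electronic energy, in the gas phase, at ωB97M-V/def2-TZVP//B3LYP-D3(BJ)/def2-SVP. How high, then, is the saddle point? The calculation finds a barrier in electronic energy above the separated molecules at ωB97M-V/def2-TZVP//B3LYP-D3(BJ)/def2-SVP in the gas phase that comes to 23.0 kcal/mol. The blind forecast of 27.0 kcal/mol for the barrier in electronic energy above the separated molecules at ωB97M-V/def2-TZVP//B3LYP-D3(BJ)/def2-SVP in the gas phase was 4.0 kcal/mol too high.

Is that bare electronic figure the only honest one? Zero-point energy is the next thing to ask about, and it leaves a barrier in electronic energy with zero-point energy above the separated molecules at ωB97M-V/def2-TZVP//B3LYP-D3(BJ)/def2-SVP in the gas phase that comes to 23.6 kcal/mol. Enthalpy comes next, with a barrier in enthalpy above the separated molecules at ωB97M-V/def2-TZVP//B3LYP-D3(BJ)/def2-SVP in the gas phase that comes to 23.0 kcal/mol.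

The free energy of activation is the free energy of the saddle point minus that of the reactants in their standard state. For this quantity the harmonic treatment yields a barrier in free energy (harmonic, 1 atm) above the separated molecules at ωB97M-V/def2-TZVP//B3LYP-D3(BJ)/def2-SVP in the gas phase that comes to 34.9 kcal/mol. Going from electronic energy to free energy (harmonic, 1 atm) at B3LYP-D3(BJ)/def2-SVP in the gas phase raises the barrier, counted from the separated molecules, by 11.9 kcal/mol. Do the low modes matter? Their treatment gives a barrier in free energy (low modes after Grimme, 1 atm) above the separated molecules at ωB97M-V/def2-TZVP//B3LYP-D3(BJ)/def2-SVP in the gas phase that comes to 35.5 kcal/mol. Does the standard state matter? The harmonic treatment then brings a barrier in free energy (harmonic, 1 M) above the separated molecules at ωB97M-V/def2-TZVP//B3LYP-D3(BJ)/def2-SVP in the gas phase that comes to 33.0 kcal/mol. With both choices made, the calculation arrives at a barrier in free energy (low modes after Grimme, 1 M) above the separated molecules at ωB97M-V/def2-TZVP//B3LYP-D3(BJ)/def2-SVP in the gas phase that comes to 33.7 kcal/mol.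

Where does the step lead? The path shows a -37.2 kcal/mol reaction energy in electronic energy between the minima at the two ends of the path at B3LYP-D3(BJ)/def2-SVP in the gas phase. The path also shows a -40.5 kcal/mol reaction energy in electronic energy between the minima at the two ends of the path at ωB97M-V/def2-TZVP//B3LYP-D3(BJ)/def2-SVP in the gas phase. The two sides have a -45.4 kcal/mol reaction energy in electronic energy between the separate, relaxed molecules of the two sides at ωB97M-V/def2-TZVP//B3LYP-D3(BJ)/def2-SVP in the gas phase. The blind forecast of -18.0 kcal/mol for the reaction energy in electronic energy between the separate, relaxed molecules of the two sides at ωB97M-V/def2-TZVP//B3LYP-D3(BJ)/def2-SVP in the gas phase was 27.4 kcal/mol too high.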